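The question: what happens, bond by bond, in `CC(C)/[CH:5]=[S+:6]/[O-:1].CCC[C:4]#[C:9]C>>CCC[C:4]1=[C:9](C)[O:1][S:6][C@@H:5]1C(C)C`, and how high is the barrier of this step?

C5 carries an isopropyl group and one hydrogen and is double-bonded to S6, and S6 bears O1. S6 has the formal positive charge and O1 the formal negative charge. In the alkyne, C4 carries a propyl group and C9 a methyl group, and both carbons are uncharged as drawn.

As drawn, from left to right, this step is a 1,3-dipolar cycloaddition of a sulfine (a thiocarbonyl oxide) to an alkyne.

Partner A is `CC(C)/[CH:5]=[S+:6]/[O-:1]`, which bears O1, C5 and S6, and partner B is `C[C:9]#[C:4]CCC`, which bears C4 and C9.

Two bonds form, C5-C4 and O1-C9. C5-S6 drops to a single bond and C4-C9 to a double bond. The drawn product is a ring of five atoms in which S6 lies between O1 and C5. The isopropyl group stays on C5, the propyl group on C4 and the methyl group on C9.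

The forecaster reasoned that C5 would carry the larger frontier-orbital coefficient and that carbon-carbon overlap would develop better than carbon-oxygen overlap at long range. It expected C5-C4 to be further along than O1-C9 at the saddle point. It expected O1-C9 to be the longer of the two forming bonds there. The forecaster judged partner A a sluggish dipole and partner B a poor partner without activation, and it expected the barrier to show both.

Now the saddle point itself. The optimised structure shows C5-C4 at 2.22 Å and O1-C9 at 2.20 Å at the transition state. The forecast of 2.20 Å for C5-C4 is 0.02 Å shorter than the calculated value and counts as a hit. For the oxygen-carbon distance, the forecast of 2.38 Å for O1-C9 is 0.18 Å longer than the calculated value. The path closes with C5-C4 measuring 1.52 Å at the product end of the path and O1-C9 measuring 1.37 Å.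

How far have these two bonds come? Charges are IAO charges and bond orders are Wiberg bond orders in the IAO basis, at B3LYP-D3(BJ)/def2-SVP. C5-C4 has covered 35% of the way to its product bond order at the transition state, and O1-C9 has covered 25% of the way to its product bond order. The bond order of O1-C9 at the transition state, 0.27, is smaller than that of C5-C4, 0.35. The two bonds share a synchronicity of 0.85 at the transition state. On their relative progress, the blind forecast that C5-C4 would be further along than O1-C9 at the transition state has the numbers leaning in its favour: they put C5-C4 ahead, though not by enough on every measure for a firm call. The old bonds inside the two partners show a bond order of 1.33 for C5-S6 at the transition state, a bond order of 2.41 for C4-C9 and a bond order of 1.15 for S6-O1. The saddle point is early, and the path has a single stage.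

Which pair of frontier orbitals is the closer one? The gap from the HOMO of partner B to the LUMO of partner A at B3LYP-D3(BJ)/def2-SVP, 4.8 eV, is smaller than the gap from the HOMO of partner A to the LUMO of partner B at B3LYP-D3(BJ)/def2-SVP, 7.8 eV.

How high is the climb to this saddle point? Energies are given in electronic energy at ωB97M-V/def2-TZVP//B3LYP-D3(BJ)/def2-SVP in the gas phase, unless something else is named, and a barrier is counted from the complex of the two partners. The calculation gives a 27.0 kcal/mol barrier in electronic energy above the complex of the two partners at ωB97M-V/def2-TZVP//B3LYP-D3(BJ)/def2-SVP in the gas phase. The blind forecast of 24.0 kcal/mol for the barrier in electronic energy above the complex of the two partners at ωB97M-V/def2-TZVP//B3LYP-D3(BJ)/def2-SVP in the gas phase lies 3.0 kcal/mol under the calculated value. The step ends with a reaction energy of -45.1 kcal/mol in electronic energy between the minima at the two ends of the path at ωB97M-V/def2-TZVP//B3LYP-D3(BJ)/def2-SVP in the gas phase.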